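Start with the groups around the reacting atoms in the drawing: `CC[C@H:3]([CH2:5]C(F)F)[N+:9](C)(C)[O-:7]>>CC/[CH:3]=[CH:5]\C(F)F.C[N:9](C)[OH:7]`. As drawn, from left to right, this step is a Cope elimination. The reactant is an amine oxide. N9 carries the positive charge, two methyl groups and O7, and O7 carries the negative charge. N9 is also bonded to C3, a stereocentre as drawn, which bears one hydrogen and an ethyl group. Next to C3 stands C5, a methylene carbon that holds H5 and a difluoromethyl group. Counting from O7, the chain runs through N9, C3 and C5 to H5. H5 passes from C5 to O7: H5-C5 breaks and H5-O7 forms. In the same step C3-N9 breaks, and C5-C3 rises to a double bond. Two neutral molecules stand on the right. One is an alkene with the ethyl group on C3 and the difluoromethyl group on C5, drawn cis to each other. The other is a hydroxylamine, with N9 bearing its two methyl groups and O7 bearing the former H5, and with no formal charge on either atom. A solvent model enters by single points alone, on the geometries optimised in the gas phase; a barrier is counted from the reactant at its lowest located minimum; barriers are told in electronic energy, at B3LYP-D3(BJ)/def2-SVP. This step's barrier stands at 14.5 kcal/mol in the gas phase and at 17.1 kcal/mol in a conductor-like polarizable continuum model of toluene, a shift of +2.6 kcal/mol with the change of medium. Taking the 86 counted steps of the class together, eight of ten shifts lie from +1.5 kcal/mol to +3.0 kcal/mol, around a median of +2.4 kcal/mol; this step, itself counted, lies within that span. Turning to a further step of this class, the class's rule gives that step's barrier in the conductor-like model of toluene as the one in the gas phase plus 2.4 kcal/mol, the margin being 0.9 kcal/mol, the farthest that the span runs from its median; the margin takes up the spread of the shift: how near a continuum model comes to a real solvent is another matter. Carried out on this step, the rule gives 14.5 kcal/mol plus 2.4 kcal/mol, that is 16.9 kcal/mol, beside 17.1 kcal/mol computed in the conductor-like model of toluene, a distance of 0.2 kcal/mol, inside the margin; with nothing added the gap would be 2.6 kcal/mol. On the same geometries the more reliable ωB97M-V/def2-TZVP gives this step a gas-phase barrier of 22.1 kcal/mol.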